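In `c1cc([C:5]([CH:2]=[C:1]=[O:8])=[O:10])co1.C[C:6]#[CH:9]>>C[c:6]1[o:10][c:5](-c2ccoc2)[cH:2][c:1](=[O:8])[cH:9]1` you have two bonds to make, O10-C6 and C1-C9, and no bond has to break outright. The step drawn here, read from left to right, is a [4+2] cycloaddition of an alpha-oxoketene with an alkyne to a 4H-pyran-4-one.

What is the molecule on the left, `[O:8]=[C:1]=[CH:2][C:5](=[O:10])c1ccoc1`? Read it along its labelled atoms. O10 is the ketone oxygen, double-bonded to C5. C5 is joined by a single bond to C2. C2 carries one hydrogen and is double-bonded to C1, and C1 is the ketene carbon, with O8 double-bonded to it. What else sits on C5? A furan ring, five-membered with one oxygen, bonded through a ring carbon that stands one atom removed from that oxygen. None of the furan's own bonds appears among the changes.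

And the partner, `[CH:9]#[C:6]C`? This is propyne. C6 bears the methyl group, C9 bears one hydrogen, and a triple bond joins the two.

Which end of the alkyne goes where? The ketone oxygen O10 bonds to the methyl-bearing carbon C6, and the ketene carbon C1 bonds to the hydrogen-bearing carbon C9.

What has to happen to the bonds between them? C6-C9 drops to a double bond. O10-C5 drops to a single bond. C5-C2 rises to a double bond. C2-C1 drops to a single bond.

What is new in `C[c:6]1[cH:9][c:1](=[O:8])[cH:2][c:5](-c2ccoc2)[o:10]1`? A six-membered ring runs through O10, C6, C9, C1, C2 and C5. In it C6 bears the methyl group, C5 the furan ring, C1 the oxygen O8, and C2 and C9 one hydrogen each.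

Barriers from the separated molecules, in electronic energy, in the gas phase, on geometries optimised at B3LYP-D3(BJ)/def2-SVP. 20.8 kcal/mol at M06-2X/def2-TZVP, 20.0 kcal/mol at ωB97M-V/def2-TZVP: this step's barrier moves by -0.8 kcal/mol between the two. For that change the class's median is -1.0 kcal/mol over 127 steps computed alike; eight of ten lie between -1.6 kcal/mol and -0.3 kcal/mol; this step lies inside that span. In eight of ten or more of these steps the class's median, added to the barrier at M06-2X/def2-TZVP, gave the barrier at ωB97M-V/def2-TZVP to within 0.7 kcal/mol: on a next step of the class computed alike allow for that much. For this step too the sum came within the allowance: 19.8 kcal/mol, 0.2 kcal/mol from its barrier at ωB97M-V/def2-TZVP; with nothing added the two barriers lie 0.8 kcal/mol apart; this step is itself among the 127 steps counted.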